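Which bonds have to be made and broken in `CC(=O)c1ccc[c:1](-[c:9]2[n:7][o:8][c:5](=O)[o:3]2)c1>>CC(=O)c1ccc[c:1]([N:7]=[C:9]=[O:3])c1.O=[C:5]=[O:8]`, between which labelled atoms, and what stands on each side?

As drawn, from left to right, this step is a loss of carbon dioxide from a dioxazolone to an isocyanate (the Lossen type).

The new bond is C1-N7, while C1-C9, N7-O8 and C5-O3 are lost. The reactant `CC(=O)c1ccc[c:1](-[c:9]2[n:7][o:8][c:5](=O)[o:3]2)c1` is a single molecule: a benzene ring with two substituents in a meta relation, an acetyl group and a five-membered dioxazolone ring. Around the heterocycle the atoms run C9, N7, O8, C5, O3 and back to C9. C9 is the ring carbon that bears the aryl group, through C1, and it is drawn with a double bond to N7. N7 has O8 as its other neighbour and carries no substituent. O8 links N7 to C5, and O3 links C5 to C9, each by single bonds. C5 is a carbonyl carbon, with an unlabelled oxygen doubly bonded to it outside the ring. C1 is a benzene ring carbon, and the acetyl group stands on the ring carbon two bonds away from it. None of the labelled atoms carries a hydrogen.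

The product side holds two molecules. In the isocyanate `CC(=O)c1ccc[c:1]([N:7]=[C:9]=[O:3])c1`, C1 has passed from C9 to N7, and N7, C9 and O3 form a chain joined by double bonds. C9-O3 rises to a double bond. The other molecule is carbon dioxide `O=[C:5]=[O:8]`, in which O8-C5 rises to a double bond and C5 stands between O8 and the unlabelled oxygen.

The comparison is of electronic energies in the gas phase; one set of geometries, optimised at B3LYP-D3(BJ)/def2-SVP, serves both levels; a reaction energy is the difference between the separate, relaxed molecules of the two sides.

From B3LYP-D3(BJ)/def2-SVP to ωB97M-V/def2-TZVP this step's reaction energy goes from -41.3 kcal/mol to -38.2 kcal/mol, a shift of +3.1 kcal/mol.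

Among the 256 steps counted for this class, the shift has a median of +3.1 kcal/mol, eight of ten from +2.8 kcal/mol to +3.5 kcal/mol; among those counted, this step lies inside that span.

On a further step of the class, the class's rule gives its reaction energy at ωB97M-V/def2-TZVP as the one at B3LYP-D3(BJ)/def2-SVP plus 3.1 kcal/mol, with a margin of 0.4 kcal/mol, that span's farthest reach from its median; such a margin covers the move from one level to the other and says nothing of the error left at the second.

On this step -41.3 kcal/mol plus 3.1 kcal/mol gives -38.2 kcal/mol, which is the value computed at ωB97M-V/def2-TZVP to the tenth.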